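How far off was the forecast for this step, and in which direction?

Let us go through it patiently. The forecaster could see the structures, the bonds that change, the level, the medium and what was asked; it could see no number of the calculation. You can look at the same thing it looked at. Here is the step as drawn: `c1c(N)c(cc(C(=O)N[C@]23CC[C@@H]([N:6](CCC[CH2:2][Br:5])C3)CC2)c1OC)Cl>>COc1cc(N)c(Cl)cc1C(=O)N[C@]12CC[C@H](CC1)[N@@+:6]1(CCC[CH2:2]1)C2.[Br-:5]`.

The step is a displacement of bromide by an amine of the same chain, which closes a ring.

Read the drawing with care. In the reactant, N6 carries a four-carbon chain whose terminal carbon C2 bears Br5. N6-C2 forms and C2-Br5 breaks. The product holds a new five-membered ring, with a bromide ion beside it.

Now to the reasoning that came from those structures. The forecaster reasoned that a neutral molecule giving an ion pair in the gas phase would pay a strong penalty. It reasoned that the transition state should be late and highly polar. The forecaster judged the tertiary amine a good nucleophile and bromide a good leaving group at an unhindered primary carbon. The forecaster expected some cost from the bent attack that closing the ring would need. The forecaster thought the amide hydrogen might lean toward the departing bromine. That contact was expected to lower the barrier. The forecaster concluded that the tertiary amine, the tether and that contact would bring the barrier below that of a simple amine and alkyl bromide pair. It pictured the carbon-bromine bond stretched at the saddle point. The forming carbon-nitrogen bond was expected to be close to a slightly long real bond.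

With that on the table, we can open the calculation. Both geometries and energies were taken from OrbMol v2, which is a neural network potential. For the energies, gas-phase electronic energy is meant, counted from the minimum at the start of the path.

Take the question of height. The ring closure faces a 22.0 kcal/mol barrier. The blind guess of 21.0 kcal/mol for the barrier ended up 1.0 kcal/mol too low. The step as a whole comes with a reaction energy of -9.0 kcal/mol from one end of the path to the other, with the products still together as an ion pair. The barrier belongs to one starting conformer.

Next, look at the two changing bonds in the saddle point. For this, the Wiberg bond orders were taken from GFN2-xTB. The transition state carries an N6-C2 bond order of 0.33 in the transition structure and a C2-Br5 bond order of 0.55. The forecaster expected a late transition state, but these bond orders place it earlier than that.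

The lengths remain, one bond at a time. Take C2-Br5. The reactant shows C2-Br5 of length 1.96 Å at the path's reactant end. The optimised transition state has a C2-Br5 distance of 2.48 Å in the transition structure. The guess of 2.50 Å for C2-Br5 turned out 0.02 Å too long.

Now take N6-C2. The product shows N6-C2 measuring 1.51 Å at the path's product end. The transition state, in the calculation, has N6-C2 at 2.03 Å in the transition structure. The guess of 2.08 Å for N6-C2 was 0.05 Å too long. The potential approximates ωB97M-V in def2-TZVPD.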